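In `O=C1CC[N+:9](=[CH2:8])[N-:5]1.CCC(=O)/[CH:4]=[CH:1]\C>>CCC(=O)[C@H:4]1[N:5]2C(=O)CC[N:9]2[CH2:8][C@H:1]1C`, the bonds you have to make are C8-C1 and N5-C4; none has to be broken outright, but C8-N9 and C1-C4 each drop to a single bond. The step drawn here, read from left to right, is a 1,3-dipolar cycloaddition of an azomethine imine to an alkene. What are you looking at on the left? The first molecule is a five-membered ring with N9 and N5 side by side, a carbonyl group on N5, and two methylene groups linking that carbonyl carbon to N9. N9 carries the positive charge and, outside the ring, a double bond to the methylene carbon C8, while N5 carries the negative charge. The second molecule is a ketone: C4 holds the propanoyl group, C1 holds the methyl group, and each of these two alkene carbons has one hydrogen. And on the right? You find one neutral molecule with two five-membered rings that share both nitrogen atoms. The new ring runs N5, C4, C1, C8, N9, with C8 as its methylene group. C4 carries a hydrogen and the propanoyl group, C1 a hydrogen and the methyl group, and both are drawn as stereocentres.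

The energies are electronic, in the gas phase; reaction energies are differences between the separate, relaxed molecules of the two sides; one set of geometries, optimised at B3LYP-D3(BJ)/def2-SVP, serves both levels. For this step the calculation gives a reaction energy of -41.7 kcal/mol at B3LYP-D3(BJ)/def2-SVP and of -33.1 kcal/mol at B3LYP-D3(BJ)/def2-TZVP; that is a shift of +8.6 kcal/mol. Among the 238 steps counted for this class, shifts run from +8.0 kcal/mol to +10.1 kcal/mol in eight cases of ten, with a median of +8.8 kcal/mol; this step, one of those counted, lies inside that span. For a further step in this class, add 8.8 kcal/mol to its reaction energy at B3LYP-D3(BJ)/def2-SVP to estimate the one at B3LYP-D3(BJ)/def2-TZVP; the margin is 1.3 kcal/mol (how far the span above reaches from its median); the margin is on the shift between the two levels alone, not on how accurate either level is. This step by the rule: -41.7 kcal/mol plus 8.8 kcal/mol comes to -32.9 kcal/mol; the value computed at B3LYP-D3(BJ)/def2-TZVP is -33.1 kcal/mol, 0.2 kcal/mol away, inside the margin. With the geometries unchanged, a better level, ωB97M-V/def2-TZVP, gives this step a reaction energy of -45.6 kcal/mol.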